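`C[Si-:8](C)[S@@H+:4]CCc1ccccc1Cl`

Bonds to make and break, Si8-H4 and S4-H4, on this drawing: `C[Si-:8](C)[S@@H+:4]CCc1ccccc1Cl>>C[SiH:8](C)[S:4]CCc1ccccc1Cl`. As drawn, from left to right, this step is a shift of a hydrogen from sulfur to silicon in the Lewis adduct of a silylene with a single thiol molecule, the second half of the insertion into the S-H bond, computed in the gas phase.

Left side, one molecule: a dimethylsilylene unit whose silicon, Si8, is bonded to the sulfur of a thiol, S4. The thiol part is a two-carbon chain with S4 at one end and, at the other, a benzene ring that has a chlorine on the ring carbon next to the chain. Right side, again one molecule: a neutral dimethylsilane with a silicon-hydrogen bond, its silicon bonded to a sulfide sulfur that carries the same chain.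

New on the product side: Si8-H4. Gone from it: S4-H4. H4 is the one atom that changes partner.

Note the formal charges in the reactant: minus on Si8, plus on S4, on directly bonded atoms. The product has no formal charge on either atom.

Bond counts, for checking the drawing: Si8 has three bonds on the left and four on the right; S4 has three on the left and two on the right. Lone pairs as drawn: Si8 has one on the left and none on the right; S4 has one on the left and two on the right.

The two reaction energies told here are taken between the reactant and the product, each at its lowest located minimum, as the product side's energy less the reactant side's; in this class one molecule becomes another; geometries, harmonic frequencies and energies are all computed at B3LYP-D3(BJ)/def2-SVP in the gas phase; ideal gases, 1 atm for each species, 298.15 K: so the free energies are defined; the entropy term is the step's change of entropy times minus the temperature, and entropy that is lost gives that term a plus sign. This step's reaction energy is -54.0 kcal/mol in electronic energy and -51.8 kcal/mol in free energy: a correction of +2.2 kcal/mol. The number of molecules stays the same, so translation and nearly all rotation carry over: the entropy term alone comes to +1.6 kcal/mol; zero-point energy and thermal enthalpy make up the other +0.6 kcal/mol of the correction. Whatever the class, over 17,607 computed steps in which one molecule becomes another, the largest with 26 non-hydrogen atoms, the corrections centre on a median of +0.1 kcal/mol, with four in five between -1.6 kcal/mol and +3.1 kcal/mol; a step of an unknown class can go by the rule by the count of molecules: its electronic reaction energy alone, with a margin of 3.0 kcal/mol. The 141 steps counted for this class have their median correction at +1.3 kcal/mol, and four in five of the corrections lie between +0.5 kcal/mol and +2.2 kcal/mol; this step lies at the upper end of that range. Knowing the class sharpens the estimate: add 1.3 kcal/mol to the electronic reaction energy of a further step to reach the one in free energy, margin 0.9 kcal/mol, which is that range's greatest distance from the median and holds at least four in five of the counted corrections; both margins are on the correction between the two kinds of energy, neither on the level's own error; the class's margin, 0.9 kcal/mol, is more than half of its median correction's 1.3 kcal/mol: the class's rule tells the sign of the correction rather than its size. On this step the rule by the count of molecules adds nothing: -54.0 kcal/mol against -51.8 kcal/mol computed, 2.2 kcal/mol apart, inside the count's margin of 3.0 kcal/mol. With the class known, -54.0 kcal/mol plus 1.3 kcal/mol comes to -52.7 kcal/mol, which leaves 0.9 kcal/mol to the computed -51.8 kcal/mol, inside the class's margin of 0.9 kcal/mol; here the class's rule comes nearer.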